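What does the barrier of the step `C[Si:5](C)(C)[CH2:1][C:6](CC1CC1)=[O:4]>>C[Si:5](C)(C)[O:4][C:6](CC1CC1)=[CH2:1]` come to, and how does that number depend on the way it is quoted?

In the reactant, Si5 carries three methyl groups and is bonded to C1. C1 is a methylene carbon next to the carbonyl carbon C6, and C6 also bears the carbonyl oxygen O4 and a cyclopropylmethyl group. In the product, Si5 is bonded to O4, and C1 is the methylene end of a carbon-carbon double bond to C6. Reading the two structures side by side, Si5-O4 forms, Si5-C1 breaks, C1-C6 rises to a double bond and C6-O4 drops to a single bond.

As drawn, from left to right, this step is a 1,3-shift of a silyl group from carbon to oxygen.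

How high is the saddle point between these two structures? How does the number move from one kind of energy to the next? What happens to it when the geometries stay and the level of theory changes? And where does the step lead?

Energies are given in electronic energy at ωB97M-V/def2-TZVP//B3LYP-D3(BJ)/def2-SVP in the gas phase, unless something else is named, and a barrier is counted from the reactant at its lowest located minimum. For this step the calculation gives a barrier of 30.9 kcal/mol in electronic energy above the reactant at its lowest located minimum at ωB97M-V/def2-TZVP//B3LYP-D3(BJ)/def2-SVP in the gas phase.

Start with the vibrations. Zero-point energy is the vibrational energy that a molecule keeps even in the ground state of each of its vibrations. With this term included, the step faces a barrier of 29.9 kcal/mol in electronic energy with zero-point energy above the reactant at its lowest located minimum at ωB97M-V/def2-TZVP//B3LYP-D3(BJ)/def2-SVP in the gas phase. Seen as a shift, going from electronic energy to electronic energy with zero-point energy at B3LYP-D3(BJ)/def2-SVP in the gas phase moves the barrier, counted from the reactant at its lowest located minimum, by 1.0 kcal/mol, which counts as about the same.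

Enthalpy comes next, with a barrier of 29.6 kcal/mol in enthalpy above the reactant at its lowest located minimum at ωB97M-V/def2-TZVP//B3LYP-D3(BJ)/def2-SVP in the gas phase. Going from electronic energy to enthalpy at B3LYP-D3(BJ)/def2-SVP in the gas phase lowers the barrier, counted from the reactant at its lowest located minimum, by 1.3 kcal/mol.

Free energy then brings a barrier of 30.5 kcal/mol in free energy (harmonic, 1 atm) above the reactant at its lowest located minimum at ωB97M-V/def2-TZVP//B3LYP-D3(BJ)/def2-SVP in the gas phase. Going from electronic energy to free energy (harmonic, 1 atm) at B3LYP-D3(BJ)/def2-SVP in the gas phase moves the barrier, counted from the reactant at its lowest located minimum, by 0.4 kcal/mol, which counts as about the same.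

The treatment of the low modes is the next choice, and it yields a barrier of 30.4 kcal/mol in free energy (low modes after Grimme, 1 atm) above the reactant at its lowest located minimum at ωB97M-V/def2-TZVP//B3LYP-D3(BJ)/def2-SVP in the gas phase. Going from electronic energy to free energy (low modes after Grimme, 1 atm) at B3LYP-D3(BJ)/def2-SVP in the gas phase moves the barrier, counted from the reactant at its lowest located minimum, by 0.5 kcal/mol, which counts as about the same.

The standard state comes last. One route gives a barrier of 30.5 kcal/mol in free energy (harmonic, 1 M) above the reactant at its lowest located minimum at ωB97M-V/def2-TZVP//B3LYP-D3(BJ)/def2-SVP in the gas phase, and the other gives a barrier of 30.4 kcal/mol in free energy (low modes after Grimme, 1 M) above the reactant at its lowest located minimum at ωB97M-V/def2-TZVP//B3LYP-D3(BJ)/def2-SVP in the gas phase. Going from electronic energy to free energy (harmonic, 1 M) at B3LYP-D3(BJ)/def2-SVP in the gas phase moves the barrier, counted from the reactant at its lowest located minimum, by 0.4 kcal/mol, which counts as about the same. Likewise, going from electronic energy to free energy (low modes after Grimme, 1 M) at B3LYP-D3(BJ)/def2-SVP in the gas phase moves the barrier, counted from the reactant at its lowest located minimum, by 0.5 kcal/mol, which counts as about the same.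

Now the level of theory, with the structures held fixed. On the geometries optimised at B3LYP-D3(BJ)/def2-SVP, the saddle point's and those of the minima on both sides, the barrier in electronic energy above the reactant at its lowest located minimum in the gas phase comes to 34.6 kcal/mol at B3LYP-D3(BJ)/def2-SVP, 34.1 kcal/mol at B3LYP/6-31G(d), 33.7 kcal/mol at PBE0-D3(BJ)/def2-SVP, 37.0 kcal/mol at ωB97X-D/6-311+G(d,p) and 30.9 kcal/mol at ωB97M-V/def2-TZVP.

Taken one at a time, set against B3LYP-D3(BJ)/def2-SVP, B3LYP/6-31G(d)//B3LYP-D3(BJ)/def2-SVP moves the barrier, counted from the reactant at its lowest located minimum, by 0.5 kcal/mol, which counts as about the same, both in electronic energy in the gas phase. Next, set against B3LYP-D3(BJ)/def2-SVP, PBE0-D3(BJ)/def2-SVP//B3LYP-D3(BJ)/def2-SVP moves the barrier, counted from the reactant at its lowest located minimum, by 0.9 kcal/mol, which counts as about the same, both in electronic energy in the gas phase. Finally, set against B3LYP-D3(BJ)/def2-SVP, ωB97X-D/6-311+G(d,p)//B3LYP-D3(BJ)/def2-SVP raises the barrier, counted from the reactant at its lowest located minimum, by 2.4 kcal/mol, both in electronic energy in the gas phase.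

That leaves the far end of the path, the product with Si5 on O4.

The step shows a -7.3 kcal/mol reaction energy in electronic energy between the minima at the two ends of the path at B3LYP-D3(BJ)/def2-SVP in the gas phase.

The step has a -9.4 kcal/mol reaction energy in electronic energy between the minima at the two ends of the path at ωB97M-V/def2-TZVP//B3LYP-D3(BJ)/def2-SVP in the gas phase.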